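Which bonds have to be made and broken in `C/[N:9]=[N+:1](\C)[N-:7]C(=O)C(F)(F)F.COC(=O)C[C:2]#[CH:6]>>COC(=O)C[C:2]1=[CH:6][N:9](C)[N:1](C)[N:7]1C(=O)C(F)(F)F`?

As drawn, from left to right, this step is a 1,3-dipolar cycloaddition of an azimine to an alkyne.

Two bonds have to be made: N9-C6 and N7-C2. None has to break outright. Of the bonds already present, N9-N1 drops to a single bond and C6-C2 drops to a double bond, while N1-N7 is drawn as a single bond on both sides.

What is the azimine? `C/[N:9]=[N+:1](\C)[N-:7]C(=O)C(F)(F)F` is an open chain of three nitrogen atoms: N9, N1 and N7. N9 carries a methyl group and is double-bonded to N1. N1, the middle atom, carries the second methyl group and the formal positive charge. N7 carries the formal negative charge and a trifluoroacetyl group, attached through its carbonyl carbon.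

What is the alkyne? `[CH:6]#[C:2]CC(=O)OC` is a methyl ester with a terminal triple bond. C6 is the terminal carbon and bears one hydrogen. C2 is the internal alkyne carbon and bears a methylene group, which links it to the ester carbonyl.

Which end of the chain joins which carbon? The methyl-bearing end, N9, joins the terminal carbon C6. The acylated end, N7, joins C2, the carbon with the methylene group.

What is new in the product? `COC(=O)C[C:2]1=[CH:6][N:9](C)[N:1](C)[N:7]1C(=O)C(F)(F)F` holds a five-membered ring of C2, C6, N9, N1 and N7, with three nitrogen atoms and two carbon atoms. Its one double bond lies between C2 and C6, and the drawing carries no formal charges. Each ring nitrogen keeps its substituent.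

Barriers from the complex of the two partners, in electronic energy, in the gas phase, on geometries optimised at B3LYP-D3(BJ)/def2-SVP. The two molecules first bind to a complex that lies 13.8 kcal/mol below them at B3LYP-D3(BJ)/def2-SVP; from the separated molecules the saddle point stands at 0.7 kcal/mol: the barriers here count from the complex, where the climb starts. The depth of the complex is no sharp number here: in a double-zeta basis close partners borrow each other's basis functions, and that lowers both the complex and the transition state by a few kcal/mol against the separated molecules.

At B3LYP-D3(BJ)/def2-SVP this step's barrier is 14.5 kcal/mol, at ωB97M-V/def2-TZVP 18.4 kcal/mol: a move by +3.9 kcal/mol. Among the 304 steps of its class computed alike the median move is +3.1 kcal/mol; between +1.9 kcal/mol and +4.6 kcal/mol lie eight of ten: this step lies inside that span. What to allow for on a next step of this class computed alike: 1.5 kcal/mol around the barrier at B3LYP-D3(BJ)/def2-SVP with the class's median added, as in eight of ten or more of these steps. On this step itself 14.5 kcal/mol with the median added gives 17.6 kcal/mol, 0.8 kcal/mol from the 18.4 kcal/mol at ωB97M-V/def2-TZVP: within that allowance; taken as it is, the barrier at B3LYP-D3(BJ)/def2-SVP misses that at ωB97M-V/def2-TZVP by 3.9 kcal/mol; this step is one of the 304 steps counted.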